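`[Br-:1].CC[CH:5](CC)[Br:6]`

I start with what is drawn. C5 carries one hydrogen, two ethyl groups and Br6. The other partner is a free bromide ion, Br1. The whole step is `[Br-:1].CC[CH:5](CC)[Br:6]>>CC[CH:5](CC)[Br:1].[Br-:6]`. Br1-C5 forms and C5-Br6 breaks. What leaves is again a bromide ion, and what stays is again the same bromoalkane, `CCC(Br)CC`.

What would one expect from that alone? The forecaster reasoned that both sides hold the same set of molecules, so it expected no net change in energy between them. For the barrier, the forecaster thought that the two ethyl groups on the central carbon would leave the incoming bromide less room than a primary carbon would. It reasoned that bromide, large and soft as nucleophile and as leaving group, should keep the intrinsic barrier moderate. The forecaster argued that the polar medium would stabilise the localised charge of the free ion more than the spread-out charge at the saddle point, and that this should push the barrier up. It assumed that the medium would wash out the complex of ion and molecule.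

Now I need energies, and a convention comes with them: unless something else is named, an energy here is an electronic energy at ωB97M-V/def2-TZVP on geometries from B3LYP-D3(BJ)/ma-def2-SVP (with p functions on hydrogen) in a conductor-like polarizable continuum model of acetonitrile, and a barrier is counted from the separated molecules; the geometries were optimised in that medium too.

I take the balance of the two sides at once. The blind forecast of 0.0 kcal/mol for the reaction energy in electronic energy between the separate, relaxed molecules of the two sides at ωB97M-V/def2-TZVP//B3LYP-D3(BJ)/ma-def2-SVP (with p functions on hydrogen) in a conductor-like polarizable continuum model of acetonitrile is exactly the calculated value and counts as a hit.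

Next, the height of the saddle point. The calculation finds a barrier in electronic energy above the separated molecules at ωB97M-V/def2-TZVP//B3LYP-D3(BJ)/ma-def2-SVP (with p functions on hydrogen) in a conductor-like polarizable continuum model of acetonitrile that comes to 17.5 kcal/mol. On that height, the blind forecast of 20.0 kcal/mol for the barrier in electronic energy above the separated molecules at ωB97M-V/def2-TZVP//B3LYP-D3(BJ)/ma-def2-SVP (with p functions on hydrogen) in a conductor-like polarizable continuum model of acetonitrile lies 2.5 kcal/mol over the calculated value.

But from where do I count? There is a second starting point to try. For the same saddle point I then have a barrier in electronic energy above the complex of the two partners at ωB97M-V/def2-TZVP//B3LYP-D3(BJ)/ma-def2-SVP (with p functions on hydrogen) in a conductor-like polarizable continuum model of acetonitrile that comes to 20.4 kcal/mol.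

How far apart do the two zeros lie at the level of the geometries themselves? There, counted from the complex of the two partners the barrier in electronic energy at B3LYP-D3(BJ)/ma-def2-SVP (with p functions on hydrogen) in a conductor-like polarizable continuum model of acetonitrile is 1.7 kcal/mol higher than counted from the separated molecules. One caution: in a basis of this size each partner borrows the other's basis functions once the two are close, which lowers the complex and the transition state by a few kcal/mol against the separated molecules (basis-set superposition).

One question is left: what do other levels make of the very same geometries? Set side by side, the barrier in electronic energy above the separated molecules in a conductor-like polarizable continuum model of acetonitrile, always with the saddle point and the minima on both sides as optimised at B3LYP-D3(BJ)/ma-def2-SVP (with p functions on hydrogen), comes to 14.1 kcal/mol at B3LYP-D3(BJ)/ma-def2-SVP (with p functions on hydrogen), 17.8 kcal/mol at M06-2X/def2-TZVP, 18.8 kcal/mol at ωB97X-D/def2-TZVP and 17.5 kcal/mol at ωB97M-V/def2-TZVP.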